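The reaction as drawn is `[OH:1][CH3:3].OO[C:5](O)=[O:7]>>[O:1]=[CH2:3].OO[CH:5](O)[OH:7]`. In `[CH3:3][OH:1]`, O1 carries H1 and is joined to C3, and C3 carries H3 beside two further hydrogens. So the two hydrogens that take part sit on neighbouring atoms, one on oxygen and one on carbon. In `[O:7]=[C:5](O)OO`, C5 bears three oxygen groups: the double-bonded O7, a hydroxyl group and a hydroperoxy group.

Which bonds have to change? H1 goes from O1 to C5, and H3 goes from C3 to O7. O1-H1 and C3-H3 break; H1-C5 and H3-O7 form. C3-O1 rises to a double bond, which gives `C=O`, and C5-O7 drops to a single bond, which gives `OOC(O)O`. Two hydrogens thus change partners in the same step.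

How was the saddle point of this step found? It was optimised at B3LYP-D3(BJ)/def2-SVP in gas phase, and so were the minima on both sides. At the saddle point the reacting atoms form a ring of six atoms: H1, O1, C3, H3, O7 and C5. Every other level named below is a single point on those geometries.

How high does this saddle point lie at the level of its own optimisation? Energies are given in electronic energy at B3LYP-D3(BJ)/def2-SVP in the gas phase, unless something else is named, and a barrier is counted from the separated molecules. The calculation finds a 65.4 kcal/mol barrier in electronic energy above the separated molecules at B3LYP-D3(BJ)/def2-SVP in the gas phase.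

What do the other levels give for this saddle point? Next in the order of their names stands a 68.5 kcal/mol barrier in electronic energy above the separated molecules at B3LYP/def2-SVP//B3LYP-D3(BJ)/def2-SVP in the gas phase. Then comes a 78.5 kcal/mol barrier in electronic energy above the separated molecules at M06-2X/def2-TZVP//B3LYP-D3(BJ)/def2-SVP in the gas phase. The last of the series yields a 79.5 kcal/mol barrier in electronic energy above the separated molecules at ωB97M-V/def2-TZVP//B3LYP-D3(BJ)/def2-SVP in the gas phase.

What separates the two sides of the step, in the same order of levels? The step carries a reaction energy of 22.2 kcal/mol in electronic energy between the separate, relaxed molecules of the two sides at B3LYP-D3(BJ)/def2-SVP in the gas phase. Next stands a reaction energy of 22.5 kcal/mol in electronic energy between the separate, relaxed molecules of the two sides at B3LYP/def2-SVP//B3LYP-D3(BJ)/def2-SVP in the gas phase. Then comes a reaction energy of 21.5 kcal/mol in electronic energy between the separate, relaxed molecules of the two sides at M06-2X/def2-TZVP//B3LYP-D3(BJ)/def2-SVP in the gas phase. The series closes with a reaction energy of 21.9 kcal/mol in electronic energy between the separate, relaxed molecules of the two sides at ωB97M-V/def2-TZVP//B3LYP-D3(BJ)/def2-SVP in the gas phase.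

How far does each barrier lie from the one at the level of the optimisation? Set against B3LYP-D3(BJ)/def2-SVP, B3LYP/def2-SVP//B3LYP-D3(BJ)/def2-SVP raises the barrier, counted from the separated molecules, by 3.2 kcal/mol, both in electronic energy in the gas phase. For the next level in the order, set against B3LYP-D3(BJ)/def2-SVP, M06-2X/def2-TZVP//B3LYP-D3(BJ)/def2-SVP raises the barrier, counted from the separated molecules, by 13.1 kcal/mol, both in electronic energy in the gas phase. And for the last of them, set against B3LYP-D3(BJ)/def2-SVP, ωB97M-V/def2-TZVP//B3LYP-D3(BJ)/def2-SVP raises the barrier, counted from the separated molecules, by 14.1 kcal/mol, both in electronic energy in the gas phase.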